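Read the two open chains as drawn: `[CH2:1]=[C:6](C)/[C:5](N)=[N:2]/C` and `[CH2:1]=[C:6](O)/[C:5](N)=[N:2]/C`. In each, the methylene end C1 is double-bonded to C6, C6 is joined to the amidine carbon C5, and C5 is double-bonded to N2, which carries a methyl group. C5 also bears an amino group. The labelled reaction of the methyl member is `C/[N:2]=[C:5](\N)[C:6](C)=[CH2:1]>>C[N:2]1[CH2:1][C:6](C)=[C:5]1N`. C1-N2 forms, and a ring of four atoms closes. C6-C1 drops to a single bond, C5-C6 rises to a double bond, and C5-N2 drops to a single bond. The one thing that varies is the group on C6, methyl or hydroxy. C6 gets no new partner itself, but it sits next to C1 and is part of both carbon-carbon bonds that shift.

From the structures, the forecaster reasoned that the hydroxy group would feed electron density through the chain toward the imine (a mistake, as the oxygen lone pair feeds C1, not the cross-conjugated imine) and would stabilise the open reactant. It thought that this stabilisation would be given up once the chain twists to close. The forecaster argued that extra negative character on C1 should be a poor match for the nitrogen lone pair. The methyl group was expected to stabilise its reactant to a smaller degree, so that member should climb less, by a small margin.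

Before any energy, the convention: energies are given in electronic energy at ωB97M-V/def2-TZVP//B3LYP-D3(BJ)/def2-SVP in the gas phase, unless something else is named, and a barrier is counted from the minimum at the reactant end of the path. On the order of the two barriers, the blind forecast that the methyl member would have the lower barrier holds: the barrier in electronic energy above the minimum at the reactant end of the path at ωB97M-V/def2-TZVP//B3LYP-D3(BJ)/def2-SVP in the gas phase for the methyl member, 49.3 kcal/mol, is lower than that for the hydroxy member, 56.8 kcal/mol. The calculation finds that the barrier in electronic energy above the minimum at the reactant end of the path at ωB97M-V/def2-TZVP//B3LYP-D3(BJ)/def2-SVP in the gas phase of the hydroxy member lies 7.5 kcal/mol above that of the methyl member. On the size of the gap, the blind forecast of 2.0 kcal/mol for the gap by which the methyl member would lie below the other, both barriers taken in electronic energy above the minimum at the reactant end of the path at ωB97M-V/def2-TZVP//B3LYP-D3(BJ)/def2-SVP in the gas phase, came out 5.5 kcal/mol too small.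

Now the transition states. C1-N2 is the bond to ask about, and the calculation finds that C1-N2 at the transition state of the methyl member, 2.01 Å, and that bond at the transition state of the hydroxy member, 2.01 Å, are about the same. As for the position along the path, the transition state is central in both members. On where the step ends, the calculation finds that the reaction energy in electronic energy between the minima at the two ends of the path at ωB97M-V/def2-TZVP//B3LYP-D3(BJ)/def2-SVP in the gas phase for the methyl member, 19.3 kcal/mol, is lower than that for the hydroxy member, 27.5 kcal/mol. With the geometry's own method the calculation gives a barrier of 47.7 kcal/mol in electronic energy above the minimum at the reactant end of the path at B3LYP-D3(BJ)/def2-SVP in the gas phase for the methyl member. For the other chain it gives a barrier of 56.5 kcal/mol in electronic energy above the minimum at the reactant end of the path at B3LYP-D3(BJ)/def2-SVP in the gas phase for the hydroxy member.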